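Look at the drawing and begin with the groups: `C[C:5]1=[C:6](c2ccccc2Cl)[N:4](C)[C:2](=[O:1])[C:8]1=O>>C[C:5](/[C:6](c1ccccc1Cl)=[N:4]/C)=[C:8]=O.[C-:2]#[O+:1]`. What sits on the atoms of the ring at the left? C5 bears a methyl group, C6 bears a phenyl ring with a chlorine on the ring carbon next to its point of attachment, and N4 bears a methyl group as well. C2 carries O1 as a carbonyl oxygen, and C8 carries a carbonyl oxygen of its own. The ring has five members: N4, C2, C8, C5 and C6. C5 and C6 are joined by a double bond, and the two carbonyl carbons, C2 and C8, are neighbours in the ring, with C2 bonded to N4 on its other side.

As drawn, from left to right, this step is a loss of carbon monoxide from a pyrrole-2,3-dione to an imidoylketene.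

What do you find on the right? Two molecules: the open chain `C[C:5](/[C:6](c1ccccc1Cl)=[N:4]/C)=[C:8]=O` and carbon monoxide, `[C-:2]#[O+:1]`. Which atoms have left the ring? C2 and O1, and those two make up the small molecule. So ask which bonds hold C2 in the ring. There are two, and both break: N4-C2 and C2-C8. The ring is open once they have gone. C2-O1 rises from the double bond of the carbonyl group to the triple bond of carbon monoxide.

Now look at what remains. N4 has lost one of its ring bonds, and N4-C6 rises to a double bond. C5-C6 drops to a single bond. C8-C5 rises to a double bond, and C8 has lost C2 as a partner. How many new bonds appear between atoms that were apart? None: each of the other changes is a change of order between atoms already joined.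

Which groups stay where they were? All of them. The methyl group is still on C5, the methyl group still on N4, the chlorophenyl ring still on C6, and the oxygen still on C8. Read along the chain on the right: N4 is doubly bonded to C6, C6 is singly bonded to C5, C5 is doubly bonded to C8, and C8 is doubly bonded to its oxygen.

Energies are electronic, at B3LYP-D3(BJ)/def2-SVP in the gas phase, counted from the minimum at the reactant end of the path; how far a bond has come means the share made of its change in Wiberg bond order between the path's two ends. 49.5 kcal/mol is the barrier, +40.4 kcal/mol the reaction energy. The saddle point has N4-C2 at 2.10 Å (bond order 0.31) and C2-C8 at 2.30 Å (bond order 0.22). The 49 steps of its class, computed alike, have a median of 75% for how far the two breaking bonds have come at the saddle point, and eight of ten lie between 71% and 78%; here it is 74% on the mean: this step lies inside that span. Of these steps the half with a reaction energy of +39.7 kcal/mol or under has its saddle points at a median of 73%, the other half at 75%: in this class the bonds have come less far at the saddle points of the less uphill steps; this step is of the more uphill half. Three classes, computed alike and ordered by their median reaction energies, each with that median and, behind it, the median of how far the bonds have come at its saddle points: a Curtius rearrangement, 165 steps: -47.7 kcal/mol, 35%; a propargyl Claisen-type [3,3]-sigmatropic rearrangement to an allene, 120 steps: -24.9 kcal/mol, 38%; this step's class, 49 steps: +39.7 kcal/mol, 75%. A next step of this step's class has 4 points to allow for around the class's median: eight of ten or more of its steps keep within that; less far the less uphill that next step is. With the geometries unchanged, a better level, ωB97M-V/def2-TZVP, gives this step a reaction energy of +31.8 kcal/mol. At ωB97M-V/def2-TZVP the median reaction energy for this step's class would be about +31 kcal/mol in place of +39.7 kcal/mol. At ωB97M-V/def2-TZVP the median reaction energy for the Curtius rearrangement would be about -56 kcal/mol in place of -47.7 kcal/mol.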